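Which groups sit on the reacting atoms of `C=CC[N+:4](=[CH2:9])[O-:5].C1C[CH:3]=[CH:7]1>>C=CC[N:4]1[CH2:9][C@@H:7]2CC[C@@H:3]2[O:5]1`? C9 carries two hydrogens and is double-bonded to N4. N4 bears an allyl group and a formal positive charge, and O5 bears a formal negative charge. C7 and C3 are the doubly bonded carbons of a four-membered ring, each with one hydrogen and each joined to a methylene group.

As drawn, from left to right, this step is a 1,3-dipolar cycloaddition of a nitrone to an alkene.

Which bonds must change? C9-C7 forms and O5-C3 forms. C7-C3 drops to a single bond, and C9-N4 drops to a single bond. The product has a five-membered ring fused to the four-membered ring along C7-C3.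

What should the structures promise? The forecaster reasoned that nothing on the dipole would lower the gap to the alkene much. It expected the barrier of a plain nitrone and a plain alkene, somewhat reduced because the pi bond of the small ring should rehybridize readily. The forecaster expected a strongly downhill step because two pi bonds would become two sigma bonds. It reasoned that saturating C3 and C7 would relieve the small ring in part, while the new fusion would cost some of that back.

How high is the barrier? The level is ωB97M-V/def2-TZVP//B3LYP-D3(BJ)/def2-SVP in the gas phase, the energies are given in electronic energy and a barrier is counted from the separated molecules, unless something else is named. The path computed for this step runs through the endo saddle point. The calculation finds a 14.5 kcal/mol barrier above the separated molecules, in electronic energy at ωB97M-V/def2-TZVP//B3LYP-D3(BJ)/def2-SVP in the gas phase. The blind forecast of 12.5 kcal/mol for the barrier in electronic energy above the separated molecules at ωB97M-V/def2-TZVP//B3LYP-D3(BJ)/def2-SVP in the gas phase turned out 2.0 kcal/mol too low, which counts as a hit.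

What does each kind of energy make of that saddle point? Zero-point energy brings a 15.9 kcal/mol barrier above the separated molecules, in electronic energy with zero-point energy at ωB97M-V/def2-TZVP//B3LYP-D3(BJ)/def2-SVP in the gas phase. Enthalpy brings a 15.3 kcal/mol barrier above the separated molecules, in enthalpy at ωB97M-V/def2-TZVP//B3LYP-D3(BJ)/def2-SVP in the gas phase.

The free energy of activation is the difference in Gibbs free energy between the saddle point and the starting state. Its first value here is a 27.9 kcal/mol barrier above the separated molecules, in free energy (harmonic, 1 atm) at ωB97M-V/def2-TZVP//B3LYP-D3(BJ)/def2-SVP in the gas phase. The treatment of the low modes gives a 28.4 kcal/mol barrier above the separated molecules, in free energy (low modes after Grimme, 1 atm) at ωB97M-V/def2-TZVP//B3LYP-D3(BJ)/def2-SVP in the gas phase. The change of standard state gives a 26.0 kcal/mol barrier above the separated molecules, in free energy (harmonic, 1 M) at ωB97M-V/def2-TZVP//B3LYP-D3(BJ)/def2-SVP in the gas phase and a 26.5 kcal/mol barrier above the separated molecules, in free energy (low modes after Grimme, 1 M) at ωB97M-V/def2-TZVP//B3LYP-D3(BJ)/def2-SVP in the gas phase.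

From where should the count start? The two partners also form a complex, and the calculation has a 16.7 kcal/mol barrier above the complex of the two partners, in electronic energy at ωB97M-V/def2-TZVP//B3LYP-D3(BJ)/def2-SVP in the gas phase. The same starting point yields a 19.4 kcal/mol barrier above the complex of the two partners, in free energy (low modes after Grimme, 1 atm) at ωB97M-V/def2-TZVP//B3LYP-D3(BJ)/def2-SVP in the gas phase. Counted from the complex of the two partners the barrier in electronic energy at B3LYP-D3(BJ)/def2-SVP in the gas phase is 4.1 kcal/mol higher than counted from the separated molecules. Keep basis-set superposition in mind: with a double-zeta basis, partners that sit close use each other's basis functions, so the complex and the saddle point both come out a few kcal/mol too low relative to the separated molecules.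

Where does the step lead? The path ends with a -37.7 kcal/mol reaction energy between the minima at the two ends of the path, in electronic energy at ωB97M-V/def2-TZVP//B3LYP-D3(BJ)/def2-SVP in the gas phase. The geometry method has a -33.6 kcal/mol reaction energy between the minima at the two ends of the path, in electronic energy at B3LYP-D3(BJ)/def2-SVP in the gas phase. The isolated species show a -44.4 kcal/mol reaction energy between the separate, relaxed molecules of the two sides, in electronic energy at ωB97M-V/def2-TZVP//B3LYP-D3(BJ)/def2-SVP in the gas phase. The blind forecast of -42.0 kcal/mol for the reaction energy in electronic energy between the separate, relaxed molecules of the two sides at ωB97M-V/def2-TZVP//B3LYP-D3(BJ)/def2-SVP in the gas phase turned out 2.4 kcal/mol too high.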